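`[BH3-:7][NH3+:1].C[C:4](C)=[N:2]c1cccc(F)c1>>[BH2:7][NH2:1].C[CH:4](C)[NH:2]c1cccc(F)c1`

`[BH3-:7][NH3+:1].C[C:4](C)=[N:2]c1ccncc1>>[BH2:7][NH2:1].C[CH:4](C)[NH:2]c1ccncc1`

Taken from left to right as drawn, the one reaction is a transfer of two hydrogens from an amine borane to an imine and so is the other.

The single change between the two structures is the aryl group on N2: the 3-fluorophenyl member carries a 3-fluorophenyl ring there, the 4-pyridyl member a 4-pyridyl ring. On the left-hand side of each reaction stand two molecules. One is the amine borane, in which B7 bears H7 among its hydrogens and a formal negative charge, and N1 bears H1 among its hydrogens and a formal positive charge. The other is the imine, in which C4, with its two methyl groups, is double-bonded to N2. On the right-hand side stand the uncharged molecule of B7 and N1, with two hydrogens on each of these atoms, and the amine that carries the member's ring. Two bonds form, H1-N2 and H7-C4, and two break, H1-N1 and B7-H7; C4-N2 drops to a single bond. On both sides the changed group is bonded directly to N2, an atom whose bonds change. Within the group, the fluorine of the 3-fluorophenyl member stands meta to the ring carbon bonded to N2, and the ring nitrogen of the 4-pyridyl member stands para to that carbon; each of these two atoms is further off.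

The four reaction energies are electronic energies, computed at B3LYP-D3(BJ)/def2-SVP; either member's reaction energy is a difference between the separate, relaxed molecules of the two sides: right-hand side less left-hand side; the structures of reactants and products were optimised once, in the gas phase, and both media use them; lower means more negative or less positive, and a lower member is named only where the two differ by more than 1.0 kcal/mol.

Taken in the gas phase, the reaction energy is -29.6 kcal/mol in the 3-fluorophenyl member's case and -30.7 kcal/mol in the 4-pyridyl member's; the two differ by 1.1 kcal/mol, with the 4-pyridyl member the lower.

The reaction energies in a conductor-like polarizable continuum model of toluene are -23.6 kcal/mol (the 3-fluorophenyl member) and -25.0 kcal/mol (the 4-pyridyl member); the difference comes to 1.4 kcal/mol, and the lower value belongs to the 4-pyridyl member.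

Run the 4-pyridyl member's reaction forwards and the 3-fluorophenyl member's backwards, on paper: the energy of that exchange is the 4-pyridyl member's reaction energy less the 3-fluorophenyl member's.

On going from the gas phase to the conductor-like model of toluene the reaction energy of the 3-fluorophenyl member shifts by +6.0 kcal/mol, the one of the 4-pyridyl member by +5.7 kcal/mol; that takes the difference from -1.1 kcal/mol to -1.4 kcal/mol: a change of 0.3 kcal/mol.

The count for this class covers 151 pairs built from 125 reactions: this change of medium shifts a reaction energy by 6.0 kcal/mol and the difference within a pair by 0.3 kcal/mol, median sizes; in eight pairs out of ten the difference changes by at most 0.6 kcal/mol; a lower member is named in the gas phase in 95 pairs; in the conductor-like model of toluene that member stays lower in 93, gives way in none, and the call is too close in 2; that count includes this pair.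

Given a further pair from this class, the difference in the gas phase is kept as the estimate in the conductor-like model of toluene, with 0.6 kcal/mol either way covering eight cases out of ten; the ranking is kept in 93 of 95 ranked pairs; for a single reaction energy the median shift is 6.0 kcal/mol, two times the difference's 0.3 kcal/mol or more; the 0.6 kcal/mol reflects how the differences scatter, not how accurate the continuum model is.

Held against that rule, this pair's difference changes by 0.3 kcal/mol, within the rule's 0.6 kcal/mol; in the gas phase as in the conductor-like model of toluene, the lower reaction energy belongs to the 4-pyridyl member.

How often such an estimate holds was counted on some computed cases of the class; for further cases it may hold less often.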